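The structures of this case are drawn as `COc1ccc([N+:9](=[CH2:3])[CH-:8]/[CH:2]=[CH:5]\[CH3:4])cc1>>COc1ccc([N:9]([CH3:3])/[CH:8]=[CH:2]\[CH:5]=[CH2:4])cc1`. On the left, N9 carries a formal positive charge and three groups: an aryl ring with a methoxy group para to the nitrogen, the methylene carbon C3, joined to N9 by a double bond, and C8, which carries the formal negative charge. C8 leads on to the vinyl unit C2 and C5, and C5 bears the methyl carbon C4, which holds H4. The aryl ring and its methoxy group stand on N9 and are drawn alike on both sides. On the right, C3 has become a methyl group on N9, and C4 is the methylene end of a diene. As drawn, from left to right, this step is a [1,6] shift of hydrogen from a methyl group, cis to the dipole on the far carbon of the vinyl group, to the methylene end of a vinyl azomethine ylide, giving an N-methyl-1-aminodiene.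

Reading the two sides against each other, H4-C3 forms and H4-C4 breaks in the same step. As drawn, C4-C5 rises to a double bond, C2-C8 rises to a double bond, C5-C2 drops to a single bond and N9-C3 drops to a single bond. The saddle point and the minima on both sides were optimised at B3LYP-D3(BJ)/def2-SVP, and each other level discussed here is a single point on those geometries. How high is the barrier to this transfer of H4, and by how much does the number differ from level to level?

Unless something else is named, barriers are counted from the reactant at its lowest located minimum and given in electronic energy, in the gas phase, at B3LYP-D3(BJ)/def2-SVP. On that footing the calculation finds a 5.5 kcal/mol barrier at B3LYP-D3(BJ)/def2-SVP in the gas phase, in electronic energy, above the reactant at its lowest located minimum. The single point with the same functional and the other basis set yields a 7.7 kcal/mol barrier at B3LYP-D3(BJ)/def2-TZVP//B3LYP-D3(BJ)/def2-SVP in the gas phase, in electronic energy, above the reactant at its lowest located minimum. The remaining level, a different functional on that basis set, brings a 7.3 kcal/mol barrier at ωB97X-D/def2-TZVP//B3LYP-D3(BJ)/def2-SVP in the gas phase, in electronic energy, above the reactant at its lowest located minimum.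

Now the two ends of the step, in the same order of levels. The optimisation level has a reaction energy of -23.2 kcal/mol at B3LYP-D3(BJ)/def2-SVP in the gas phase, in electronic energy, between the reactant and the product, each at its lowest located minimum. The first single point yields a reaction energy of -22.6 kcal/mol at B3LYP-D3(BJ)/def2-TZVP//B3LYP-D3(BJ)/def2-SVP in the gas phase, in electronic energy, between the reactant and the product, each at its lowest located minimum. The second single point brings a reaction energy of -25.9 kcal/mol at ωB97X-D/def2-TZVP//B3LYP-D3(BJ)/def2-SVP in the gas phase, in electronic energy, between the reactant and the product, each at its lowest located minimum.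

What separates each single-point barrier from the barrier at the level of the geometry? Going from B3LYP-D3(BJ)/def2-SVP to B3LYP-D3(BJ)/def2-TZVP//B3LYP-D3(BJ)/def2-SVP, in electronic energy in the gas phase, raises the barrier, counted from the reactant at its lowest located minimum, by 2.2 kcal/mol. For the remaining level, going from B3LYP-D3(BJ)/def2-SVP to ωB97X-D/def2-TZVP//B3LYP-D3(BJ)/def2-SVP, in electronic energy in the gas phase, raises the barrier, counted from the reactant at its lowest located minimum, by 1.8 kcal/mol.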